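The acyl azide `C[C:5](C)(C1CCCC1)[C:6](=O)[N:2]=[N+:9]=[N-:3]` carries its carbonyl carbon C6 on C5, a quaternary carbon with two methyl groups and a cyclopentyl ring. The step as drawn is `C[C:5](C)(C1CCCC1)[C:6](=O)[N:2]=[N+:9]=[N-:3]>>C[C:5](C)(C1CCCC1)[N:2]=[C:6]=O.[N:9]#[N:3]`. The step drawn here, read from left to right, is a Curtius rearrangement.

The left side is this one molecule, and nothing else enters the drawing. Its azide chain runs from C6 through N2 and N9 to N3, with a formal positive charge on N9 and a formal negative charge on N3. None of the reacting atoms carries a hydrogen. The right side holds two molecules. One is the isocyanate `C[C:5](C)(C1CCCC1)[N:2]=[C:6]=O`, which has no formal charges. The other is dinitrogen, `[N:9]#[N:3]`, made up of N9 and N3.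

A new bond, C5-N2, forms, and this puts N2 on the quaternary carbon. C5-C6 breaks, which takes the carbonyl carbon off that same centre. N2-N9 breaks as well, and this cuts the two outer nitrogens away from the organic fragment. C6-N2 rises to a double bond, which gives the isocyanate group its chain of nitrogen, carbon and oxygen. N9-N3 rises to a triple bond.

Energies, geometries and harmonic frequencies alike come from B3LYP-D3(BJ)/def2-SVP, gas phase; both reaction energies are taken between the separate, relaxed molecules of the two sides, the reactant side's energy being taken off the product side's; in this class one molecule becomes two; free energies are for ideal gases at 298.15 K, each species at 1 atm. In electronic energy the reaction energy is -47.6 kcal/mol, in free energy -60.5 kcal/mol: this step's correction comes to -12.9 kcal/mol. -11.2 kcal/mol is the entropy term by itself: splitting one molecule into two trades vibration for translation and rotation; the remaining -1.7 kcal/mol of the correction comes from zero-point energy and thermal enthalpy. Over all 8,144 computed steps in which one molecule becomes two, whatever their class, none larger than 24 non-hydrogen atoms, around a median of -15.1 kcal/mol, four in five of the corrections lie from -17.1 kcal/mol to -13.3 kcal/mol; for a similar step of a class not counted here: take 15.1 kcal/mol off its electronic reaction energy; margin 2.0 kcal/mol. The margin is too narrow for some kinds of splitting, though, which take off about 18 kcal/mol. Narrowed to this class (224 counted steps) the median correction is -12.7 kcal/mol and four in five fall between -13.3 kcal/mol and -12.0 kcal/mol; this step's own correction lies inside that range. The reaction energy in free energy of a further step of this class is estimated by its electronic reaction energy less 12.7 kcal/mol, the margin being 0.7 kcal/mol, that range's farthest reach from its median; it is the correction's spread that the margin measures: how accurate the reaction energy is at this level is another matter. Worked on this step, the rule by the count of molecules gives -62.7 kcal/mol; computed: -60.5 kcal/mol; 2.2 kcal/mol apart, outside the count's margin of 2.0 kcal/mol. The class's rule yields -47.6 kcal/mol less 12.7 kcal/mol, that is -60.3 kcal/mol, and leaves 0.2 kcal/mol to the computed -60.5 kcal/mol: inside the class's margin of 0.7 kcal/mol; the nearer estimate is the class's. B3LYP-D3(BJ)/def2-SVP puts this step's electronic reaction energy too high: on the same geometries ωB97M-V/def2-TZVP gives -57.3 kcal/mol.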